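The fluoro member: `C[C@@H:1]1[CH:7]=[C:2](F)[CH2:6][S:5]1(=O)=O>>C/[CH:1]=[CH:7]/[C:2](F)=[CH2:6].O=[S:5]=O`

The 4-chlorophenyl member: `C[C@@H:1]1[CH:7]=[C:2](c2ccc(Cl)cc2)[CH2:6][S:5]1(=O)=O>>C/[CH:1]=[CH:7]/[C:2](c1ccc(Cl)cc1)=[CH2:6].O=[S:5]=O`

One class holds both reactions shown: taken from left to right as drawn, either one is a cheletropic loss of sulfur dioxide from a 3-sulfolene to a diene.

Same in both members: one ring molecule stands on the left-hand side, and two molecules stand on the right-hand side, an open-chain diene and sulfur dioxide. The ring is five-membered, with four carbons and one sulfur. In ring order its atoms are C1, C7, C2, C6 and S5, with S5 bonded back to C1. C1 carries the methyl group, S5 carries the two oxygens, and the ring's double bond is C7-C2.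

Two bonds break, the same two in both members: C1-S5 and C6-S5. With both gone, S5 and its two oxygens stand apart as sulfur dioxide, and the four carbons form an open chain, with C6 as a methylene end. In that chain, C1-C7 rises to a double bond, C2-C6 rises to a double bond, and C7-C2 drops to a single bond.

The one group that changes is the one on C2: a fluorine atom in the fluoro member, a 4-chlorophenyl ring, attached through a ring carbon, in the 4-chlorophenyl member. On the left-hand side it sits directly on C2, an atom of the C7-C2 double bond, next to C6, which carries one of the two bonds that break. On the right-hand side it sits on C2 again, now an atom of the C2-C6 double bond.

The level B3LYP-D3(BJ)/def2-SVP and electronic energy are common to the four reaction energies; a difference of 1.0 kcal/mol or less is too close to call; above that, the lower reaction energy is the more negative or less positive one; the structures of reactants and products were optimised once, in the gas phase, and both media use them; both reaction energies are defined alike: the difference between the separate, relaxed molecules of the two sides, with the left-hand side subtracted.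

The reaction energies in the gas phase are 3.5 kcal/mol (the fluoro member) and 10.1 kcal/mol (the 4-chlorophenyl member); the difference comes to 6.6 kcal/mol, and the lower value belongs to the fluoro member.

For the reaction energy in a conductor-like polarizable continuum model of toluene the calculation returns 4.9 kcal/mol for the fluoro member and 12.2 kcal/mol for the 4-chlorophenyl member, so that the fluoro member lies 7.3 kcal/mol lower.

The difference, the 4-chlorophenyl member's reaction energy less the fluoro member's, is what a formal exchange would cost or give: the 4-chlorophenyl member's reaction forwards together with the fluoro member's backwards.

On going from the gas phase to the conductor-like model of toluene the reaction energy of the fluoro member shifts by +1.4 kcal/mol, the one of the 4-chlorophenyl member by +2.1 kcal/mol; the difference between the two changes by 0.7 kcal/mol, from +6.6 kcal/mol to +7.3 kcal/mol.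

Within the class (365 counted pairs from 285 reactions), a pair's difference changes by a median of 0.2 kcal/mol, against 1.7 kcal/mol for a reaction energy alone, both as sizes; in eight pairs out of ten the change is 0.5 kcal/mol or less; 269 pairs can be ranked in the gas phase, and in the conductor-like model of toluene the ranking is unchanged in 262, reversed in none and lost, as too close, in 7; that count includes this pair.

For one more pair from the class, carry the difference in the gas phase over unchanged; eight times out of ten the difference in the conductor-like model of toluene lies within 0.5 kcal/mol of that; of the 269 ranked pairs the ranking survives in 262; single reaction energies are shifted at least twice as much, 1.7 kcal/mol against 0.2 kcal/mol in the median; whether the continuum model is right in itself, these counts do not say.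

The rule, applied to this pair, misses by 0.7 kcal/mol, outside the 0.5 kcal/mol allowed; and the fluoro member keeps the lower reaction energy from the gas phase to the conductor-like model of toluene.

How often such an estimate holds was counted on some computed cases of the class; for further cases it may hold less often.

On the same geometries the more reliable ωB97M-V/def2-TZVP gives gas-phase reaction energies of +13.1 kcal/mol for the fluoro member and +18.1 kcal/mol for the 4-chlorophenyl member.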